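`c1ccc(CNC(=O)[C@H]2N(c3ccc(c(c3)Cl)Cl)C[CH2:3][N:4]([CH2:2]2)[C:7]([CH:1]=[CH2:5])=[O:6])s1`

Let us start beside the amide bond: the carbonyl carbon C7 carries O6 and the vinyl carbon C1, which runs on to the terminal C5, while the nitrogen N4 carries the ring methylenes C3 and C2. We put the whole molecule on the board: `c1ccc(CNC(=O)[C@H]2N(c3ccc(c(c3)Cl)Cl)C[CH2:3][N:4]([CH2:2]2)[C:7]([CH:1]=[CH2:5])=[O:6])s1`. Both energies and geometries are those of OrbMol v2 (a neural network potential). Now we read outward from N4. C2 leads to the ring carbon that bears the secondary amide, with its thienylmethyl group on nitrogen, and C3 leads through an unsubstituted methylene to the ring nitrogen holding the dichlorophenyl group. Together these atoms form a piperazine ring, and the acryloyl group hangs from it at N4. The two flanks of N4 are therefore different, one facing the substituted ring carbon and the other facing the bare methylene. The step is a turn around the bond from carbon to nitrogen of a tertiary amide. The bonds are the same in both forms, and the drawing leaves the shape open, so we write down our questions. Which ring carbon holds the side of O6 at each end? How far does the carbonyl turn against the ring by the top? Does N4 stay level with its three neighbours, or does it pucker? Does the vinyl group sit still on C7 while all this happens? And what does the passage cost in energy? OrbMol v2 was trained to match ωB97M-V/def2-TZVPD. With that in hand, we begin with the two ends and the angles that follow them. The side of O6 is held by C3 at the outset and by C2 at the finish. The torsion angle O6-C7-N4-C3 reads 62° at the top, against about 0° at the outset and about 155° at the finish. The dihedral angle O6-C7-N4-C2 is about -160° at the outset, -60° at the top and about 0° at the finish. Now we look at the nitrogen and its bond to the carbonyl. At the top C3 and C2 straddle the carbonyl plane and lean toward O6. C7-N4 reads 1.44 Å at the top, against 1.37 Å at the outset and 1.37 Å at the finish. At the outset the sum of the three bond angles at N4 is 357°, at the top about 330°, at the finish 357°. Next we turn to the carbonyl and its vinyl arm. C7-O6 passes from 1.22 Å at the outset to 1.21 Å at the top and to 1.22 Å at the finish. At the outset C7-C1 is 1.50 Å, at the top 1.48 Å, at the finish 1.50 Å. C1-C7 turns as well on the way. The departure from flat about C1-C7 reads about 0° at the top, against about 55° at the outset and about 55° at the finish. That leaves the energies for the last corner of the board. Gas-phase electronic energy is meant, measured from the starting form. The passage meets a barrier of 10.7 kcal/mol. A single starting conformer underlies the barrier. The end minus the start is 0.8 kcal/mol, too little to call one the lower. Only one of the two paths over the top was calculated.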